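`C/[CH:2]=[CH:9]\[NH2:5].C/[CH:6]=[N:3]\N`

A methyl group sits on C2 and another on C6. C2 is double-bonded to C9, which carries the nitrogen N5 with its hydrogen H5; C6 is double-bonded to N3, which carries an amino group. The reaction as drawn is `C/[CH:2]=[CH:9]\[NH2:5].C/[CH:6]=[N:3]\N>>[H]/[N:5]=[CH:9]/[CH:2](C)[CH:6](C)[NH:3]N`. Two bonds form, C6-C2 and N3-H5, and N5-H5 breaks, so H5 moves from N5 to N3. C2 and C6 are the two carbons that end up joined, each still carrying its methyl group. C9-C2 drops to a single bond, N5-C9 rises to a double bond and C6-N3 drops to a single bond. At the transition state the reacting atoms form a ring of six atoms.

The forecaster reasoned that N5 would push electron density onto C2 and that C6 would be the electrophilic end. It expected C6-C2 to form first, with H5 passing from N5 to N3 only then. The forecaster concluded that the path should run in two stages. The forecaster judged the reaction to be roughly thermoneutral, so the transition state should lie near the middle of the path. The forecaster argued that a weakly electrophilic C6 paired with a nitrogen-hydrogen donor should give a slow reaction.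

Barriers are counted from the complex of the two partners; unless something else is named they are given in electronic energy, in the gas phase, at B3LYP-D3(BJ)/def2-SVP. The bond orders are of Wiberg's kind, in the IAO basis.

For the three bonds C6-C2, N3-H5 and N5-H5, at 26% of the stretch of the path in which the bonds change the electronic energy at B3LYP-D3(BJ)/def2-SVP in the gas phase is 22.1 kcal/mol above the complex of the two partners, with C6-C2 at 2.47 Å (bond order 0.12), N3-H5 at 1.55 Å (0.20), N5-H5 at 1.07 Å (0.71).

Where does the transition state lie? The transition state comes at 38% of the stretch of the path in which the bonds change. On its position, the blind forecast that the transition state would be central holds: judged by how far the bond changes have come, the transition state is central. The climb to that point comes out as a barrier of 29.8 kcal/mol in electronic energy above the complex of the two partners at B3LYP-D3(BJ)/def2-SVP in the gas phase, beside a barrier of 34.1 kcal/mol in electronic energy above the complex of the two partners at ωB97M-V/def2-TZVP//B3LYP-D3(BJ)/def2-SVP in the gas phase. The blind forecast of 27.0 kcal/mol for the barrier in electronic energy above the complex of the two partners at B3LYP-D3(BJ)/def2-SVP in the gas phase was 2.8 kcal/mol too low.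

Do N5-H5 and N3-H5 change together? Along the path N5-H5 and N3-H5 change together. Turning to the timing of C6-C2, the blind forecast that C6-C2 would change before N3-H5 along the path has the numbers leaning against it: the bond orders put N3-H5 ahead, though the lead is not wide enough on every measure for a firm call. And the overall shape of the path? The forecast that the path would run in two stages does not hold: the path runs in one stage.

Further on, for the same three bonds, at 74% of the stretch of the path in which the bonds change the electronic energy at B3LYP-D3(BJ)/def2-SVP in the gas phase is 17.1 kcal/mol above the complex of the two partners, with C6-C2 at 1.98 Å (bond order 0.70), N3-H5 at 1.03 Å (0.82), N5-H5 at 1.82 Å (0.09).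

The point at 74% of that stretch is not the path's end: its energy stands 20.3 kcal/mol above the minimum at the product end of the path. The calculation finds a -3.2 kcal/mol reaction energy in electronic energy between the minima at the two ends of the path at B3LYP-D3(BJ)/def2-SVP in the gas phase.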